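Start with what sits on the reacting atoms in `C/[N+:2]([CH2-:7])=[CH:3]/[C:8](C)=O.N#CC[CH:5]=[CH2:6]>>C[N:2]1[CH2:7][CH2:6][C@@H:5](CC#N)[C@@H:3]1[C:8](C)=O`. In the left-hand partner, N2 carries a methyl group and a formal positive charge, and it has a carbon on either side. C7 is a methylene end with the formal negative charge. C3 holds one hydrogen, is drawn double-bonded to N2, and carries the acetyl group, whose carbonyl carbon is C8. The right-hand partner, `[CH2:6]=[CH:5]CC#N`, has its double bond between C5 and C6. C6 is a terminal methylene end with only hydrogens on it. C5 holds one hydrogen and the cyanomethyl group, a methylene carrying the cyano group.

Now look at which ends join. C3-C5 forms, joining the carbon with the acetyl group to the carbon with the cyanomethyl group. C7-C6 forms, joining the two methylene ends. C5-C6 and N2-C3 each drop to a single bond in the same step. Both new bonds run from a carbon of one partner to a carbon of the other. N2 takes on no new bond and keeps its methyl group. The product as drawn is a pyrrolidine, a five-membered ring of one nitrogen and four carbons, and it carries no formal charges. The acetyl group stays on C3 and the cyanomethyl group stays on C5, so these two groups end up on neighbouring ring carbons. The transition state located for this pairing of ends is endo, with the acetyl carbonyl group s-cis to the reacting N2-C3 double bond.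

Each number in a solvent rests on single points at the gas-phase geometries, in electronic energy at B3LYP-D3(BJ)/def2-SVP, and is set against the gas phase; the barrier is counted from the complex of the two partners; up to 0.5 kcal/mol counts as about the same. The calculation finds a barrier of 8.9 kcal/mol in the gas phase for this step. For acetonitrile, the conductor-like model raises the barrier by 0.7 kcal/mol; SMD raises it by 0.6 kcal/mol. The cyano group is drawn unchanged on both sides of the arrow. For toluene, the conductor-like model raises the barrier by 0.4 kcal/mol; SMD raises it by 0.3 kcal/mol: both count as about the same as in the gas phase. Acetonitrile and toluene leave the barrier about where the other does, 0.3 kcal/mol apart, both in the conductor-like model. The charges are IAO charges. The labelled atoms as drawn are N2, C3, C5, C6, C7 and C8: C3-C5 and C7-C6 are the new bonds among them, and C5-C6 and N2-C3 each drop to a single bond. The labelled atoms bear 0.11 e less charge, whatever its sign, at the transition state than at the reactant end of the path. Of every 100 steps computed alike whose labelled atoms bear over 0.10 e less charge, signs aside, at the transition state, acetonitrile in the conductor-like model lowers the barrier in 31, leaves it about the same in 35 and raises it in 34: this step is one of the 34 with the higher barrier; in SMD acetonitrile raises this step's barrier.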